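Which of the two bonds at stake moves first here? I start from the drawing: `C[C:1](C)=[CH:6][CH2:5][O:7][S@@:3](=O)c1cccc([N+](=O)[O-])c1>>C[C:1](C)([CH:6]=[CH2:5])[S:3](=O)(c1cccc([N+](=O)[O-])c1)=[O:7]`. The step drawn here, read from left to right, is a [2,3] rearrangement of an allyl sulfinate to an allyl sulfone.

I read the left side. C5 carries O7, and O7 carries S3. C5 is joined to C6, and C6 is double-bonded to C1. C1 bears two methyl groups. S3 also bears a second oxygen and a nitrophenyl ring. On the right, C1 is bonded to S3. So C1-S3 forms and C5-O7 breaks. C6-C5 rises to a double bond. C1-C6 drops to a single bond. O7-S3 rises to a double bond.

That leaves me with questions. How long are the two reacting bonds at the saddle point? How far has each come? Does O7 take up electrons as it parts from C5? How high is the climb? I take them in turn.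

At the transition state, the five atoms C1, C6, C5, O7 and S3 form a ring. Its optimised structure has lengths of 2.58 Å for C1-S3 and 2.09 Å for C5-O7 at the transition state. The ends of the path have C5-O7 measuring 1.45 Å at the reactant end of the path and C1-S3 measuring 1.88 Å at the product end of the path.

Lengths give me no percentage, so I need a definition: by bond order is meant the Wiberg bond order in the IAO basis, by charge the IAO charge, at B3LYP-D3(BJ)/def2-SVP. The saddle point has C1-S3 with a bond order of 0.17 at the transition state and C5-O7 with a bond order of 0.34. C1-S3 has covered 25% of the way to its product bond order, and C5-O7 has covered 63% of the way to its product bond order. At the transition state, C1-S3 is less advanced than C5-O7. Along the path C1-S3 lags behind C5-O7.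

Does the step pause anywhere on the way? Along the path the bonds change in one stage. And where does the saddle point stand? The transition state is central, and on average the two forming and breaking bonds stand at 44% of their change in bond order at the transition state.

Now the electrons. The calculation has -0.57 e on O7 at the reactant end of the path and -0.76 e on O7 at the transition state. Its neighbour has 1.25 e on S3 at the reactant end of the path and 1.41 e on S3 at the transition state.

Only now do I turn to energy. Energies are given in electronic energy at ωB97M-V/def2-TZVP//B3LYP-D3(BJ)/def2-SVP in the gas phase and a barrier is counted from the reactant at its lowest located minimum, unless something else is named. In the calculation, the climb comes out as a 35.4 kcal/mol barrier above the reactant at its lowest located minimum, in electronic energy at ωB97M-V/def2-TZVP//B3LYP-D3(BJ)/def2-SVP in the gas phase. And where does the step end? The path closes with a reaction energy of -7.7 kcal/mol between the reactant and the product, each at its lowest located minimum, in electronic energy at ωB97M-V/def2-TZVP//B3LYP-D3(BJ)/def2-SVP in the gas phase.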